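At the reactant end of the path there are two partners, and each still has its bonds as drawn. One is the diazo compound `CC[CH:4]=[N+:3]=[N-:1]`: C4 carries an ethyl group and a hydrogen and is joined to N3, which is joined to the terminal nitrogen N1. N3 bears a formal positive charge and N1 a formal negative charge. The other partner is the imine `C[C:2](C)=[N:8]CC#N`: C2 carries two methyl groups and is double-bonded to N8, and N8 carries a methylene group with the cyano group on it. The step as drawn is `CC[CH:4]=[N+:3]=[N-:1].C[C:2](C)=[N:8]CC#N>>CC[C@@H:4]1[N:3]=[N:1][N:8](CC#N)[C:2]1(C)C`.

The step drawn here, read from left to right, is a 1,3-dipolar cycloaddition of a diazo compound to an imine.

Reading the two sides against each other, two bonds form: C4-C2 and N1-N8. The chain C4, N3, N1 supplies three ring atoms, and C2 and N8 supply the other two, so the product ring holds five atoms. In the drawing, C4-N3 drops to a single bond, and C2-N8 drops to a single bond. The product carries no formal charges. There C4 holds the ethyl group and its hydrogen, C2 holds both methyl groups, and N8 holds the side chain with the cyano group, which stays outside the ring. N3 and N1 are double-bonded in the ring.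

For the energies that come next, unless something else is named, an energy here is an electronic energy at B3LYP-D3(BJ)/def2-SVP in the gas phase, and a barrier is counted from the complex of the two partners. For the bonds, the bond orders are of Wiberg's kind, in the IAO basis.

How far apart are C4 and C2, and N1 and N8, on the climb? At 26% of the stretch of the path in which the bonds change the electronic energy at B3LYP-D3(BJ)/def2-SVP in the gas phase is 15.8 kcal/mol above the complex of the two partners, with C4-C2 at 2.29 Å (bond order 0.23), N1-N8 at 2.37 Å (0.14).

Where does the transition state lie? The transition state comes at 42% of the stretch of the path in which the bonds change.

How high is that saddle point? The calculation puts the climb at a barrier of 18.9 kcal/mol in electronic energy above the complex of the two partners at B3LYP-D3(BJ)/def2-SVP in the gas phase. Beside it stands a barrier of 20.9 kcal/mol in electronic energy above the complex of the two partners at ωB97M-V/def2-TZVP//B3LYP-D3(BJ)/def2-SVP in the gas phase.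

How far have the changes in the bonds come at that saddle point? Judged by how far the bond changes have come at the transition state, 38% on average (under 40% early, over 60% late), the transition state is early; the per cent of the stretch says where it lies on the way, which is another measure. As for its overall form, the path has a single stage.

And on the other side of the transition state, where do C4-C2 and N1-N8 stand? At 97% of the stretch of the path in which the bonds change the electronic energy at B3LYP-D3(BJ)/def2-SVP in the gas phase is 11.0 kcal/mol below the complex of the two partners, with C4-C2 at 1.58 Å (bond order 0.94), N1-N8 at 1.48 Å (0.99).

At 97% of that stretch the path is not yet at its end: the energy there lies 8.4 kcal/mol above the minimum at the product end of the path. For the step as a whole the calculation gives a -19.4 kcal/mol reaction energy in electronic energy between the minima at the two ends of the path at B3LYP-D3(BJ)/def2-SVP in the gas phase.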